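`CC(C)(C)/[C:7](=[CH:9]/[CH-:1][N+:5]#[C:2]C)[CH3:10]`

A: C7 carries a tert-butyl group and the methyl group C10, and it is double-bonded to C9. C9 is bonded to C1, which bears the formal minus charge. Beside C1 stands N5 with the formal plus charge, triple-bonded to C2, and C2 carries the other methyl group. The whole step is `CC(C)(C)/[C:7](=[CH:9]/[CH-:1][N+:5]#[C:2]C)[CH3:10]>>CC(C)(C)[C:7](/[CH:9]=[CH:1]\[N:5]=[CH:2]\C)=[CH2:10]`.

B: Which bonds change as drawn?

A: H10-C10 breaks and H10-C2 forms. C10-C7 rises to a double bond, C9-C1 rises to a double bond, C7-C9 drops to a single bond, and N5-C2 drops to a double bond.

B: And what do we call the step?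

A: The step drawn here, read from left to right, is a [1,6] shift of hydrogen from a methyl group, cis to the dipole on the far carbon of the vinyl group, to the nitrile carbon of a C-vinyl nitrile ylide, giving a 2-azatriene.

B: How high is its saddle point, how many numbers can rightly be called the barrier, and from where is each one counted?

A: Take the plain case. Here the level is ωB97M-V/def2-TZVP//B3LYP-D3(BJ)/def2-SVP in the gas phase, energies are told in electronic energy and a barrier is measured from the reactant at its lowest located minimum, save where something else is named. The calculation gives a 15.1 kcal/mol barrier above the reactant at its lowest located minimum, in electronic energy at ωB97M-V/def2-TZVP//B3LYP-D3(BJ)/def2-SVP in the gas phase.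

B: What comes with zero-point energy?

A: The step carries a 12.9 kcal/mol barrier above the reactant at its lowest located minimum, in electronic energy with zero-point energy at ωB97M-V/def2-TZVP//B3LYP-D3(BJ)/def2-SVP in the gas phase.

B: Enthalpy next?

A: Here the step shows an 11.9 kcal/mol barrier above the reactant at its lowest located minimum, in enthalpy at ωB97M-V/def2-TZVP//B3LYP-D3(BJ)/def2-SVP in the gas phase.

B: And what is the free energy of activation?

A: It is the height that enters the exponent of the rate constant in transition state theory at a given temperature. For this hydrogen shift the calculation has a 14.7 kcal/mol barrier above the reactant at its lowest located minimum, in free energy (harmonic, 1 atm) at ωB97M-V/def2-TZVP//B3LYP-D3(BJ)/def2-SVP in the gas phase.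

B: How do the low modes enter?

A: Treated that way, the saddle point stands at a 14.2 kcal/mol barrier above the reactant at its lowest located minimum, in free energy (low modes after Grimme, 1 atm) at ωB97M-V/def2-TZVP//B3LYP-D3(BJ)/def2-SVP in the gas phase.

B: And the standard state?

A: The harmonic count comes to a 14.7 kcal/mol barrier above the reactant at its lowest located minimum, in free energy (harmonic, 1 M) at ωB97M-V/def2-TZVP//B3LYP-D3(BJ)/def2-SVP in the gas phase. The count with treated low modes comes to a 14.2 kcal/mol barrier above the reactant at its lowest located minimum, in free energy (low modes after Grimme, 1 M) at ωB97M-V/def2-TZVP//B3LYP-D3(BJ)/def2-SVP in the gas phase.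

B: Every one of those shares its zero. Where else can the count start?

A: The path has a starting point of its own, and from there the step has a 13.4 kcal/mol barrier above the minimum at the reactant end of the path, in electronic energy at ωB97M-V/def2-TZVP//B3LYP-D3(BJ)/def2-SVP in the gas phase.

B: Where does the step lead?

A: The calculation has a -18.7 kcal/mol reaction energy between the minima at the two ends of the path, in electronic energy at B3LYP-D3(BJ)/def2-SVP in the gas phase. The step shows a -25.5 kcal/mol reaction energy between the minima at the two ends of the path, in electronic energy at ωB97M-V/def2-TZVP//B3LYP-D3(BJ)/def2-SVP in the gas phase.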